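`C[N:1](C)[C@H:3](O)[N:9]=[C:4](N)N`

A dimethylamino group, a hydroxyl group and one hydrogen sit on C3, and two amino groups sit on C4, in the step drawn as `C[N:1](C)[C@H:3](O)[N:9]=[C:4](N)N>>C[N:1](C)[C:4](N)(N)/[N:9]=[CH:3]\O`. The steps of one class all share one pattern of changing bonds between the same elements; in this step a carbon-nitrogen bond forms, a carbon-nitrogen bond breaks, a carbon-nitrogen single bond becomes a double bond and a carbon-nitrogen double bond becomes a single bond; the members are steps that start from one molecule, taken from a public data set and computed anew. The sorting looks at the changing bonds and at which of them share an atom, at nothing beyond in the molecule; the members hold up to 10 non-hydrogen atoms. The reactant is one open-chain molecule with N9 as the link between its two reacting carbons. N9 is bonded to C3 and C4 alone and carries no hydrogen. C3 is a stereocentre with four different partners: N1, the hydroxyl oxygen, N9 and hydrogen. C4 is a guanidine carbon with three nitrogens, the two amino groups by single bonds and N9 by a double bond. N1 bears two methyl groups and is joined to C3. In this step a new bond, N1-C4, forms, and C3-N1 breaks. C4-N9 drops to a single bond. C3-N9 rises to a double bond. At the saddle point N1, C3, N9 and C4 form a ring of four atoms. In the product C4 bears four nitrogens, each by a single bond, and C3, no longer a stereocentre, bears the hydroxyl group and one hydrogen beside N9. In this class one molecule passes through the saddle point; its barriers here are measured from the minimum at the reactant end of the path, at B3LYP-D3(BJ)/def2-SVP, gas phase, on that level's own geometries and harmonic frequencies. Zero-point energy is what a molecule's vibrations keep at absolute zero; a barrier takes in its change from starting point to saddle point. This step has an electronic barrier of 58.9 kcal/mol; with zero-point energy it stands at 57.0 kcal/mol: a correction of -1.9 kcal/mol. Four in five of 99 counted steps of the class show a correction from -2.5 kcal/mol to -0.8 kcal/mol, median -1.6 kcal/mol; this step's correction lies inside that range. To estimate a further step of this class, take 1.6 kcal/mol off its electronic barrier and expect to be within 0.9 kcal/mol, as for at least four in five counted steps. For this step the median correction gives 57.3 kcal/mol, the computed barrier 57.0 kcal/mol: a gap of 0.3 kcal/mol, inside the margin.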